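Which groups sit on the reacting atoms, and what does the drawing alone settle? Here is the drawing: `CC(=O)[N:6]1[CH2:7][CH:1]=[C:2]1c1ccccc1F>>CC(=O)/[N:6]=[C:2](\c1ccccc1F)[CH:1]=[CH2:7]`. The reactant holds a four-membered ring. Its members are N6, C7, C1 and C2. N6 carries an acetyl group, C2 carries an ortho-fluorophenyl ring, C1 bears one hydrogen, and C7 is a methylene end. N6-C7 breaks. N6-C2 gains double-bond character, C1-C7 rises to a double bond, and C2-C1 drops to a single bond. As drawn, from left to right, this step is a ring opening of N-acyl-2-azetines to N-acyl-1-azadienes.

The drawing settles the connections and stops there. How high is the saddle point between these two structures? Is that height one number, or several? And where does the path end, measured from where it began? A barrier needs its terms named. Here they are: energies are given in electronic energy at ωB97M-V/def2-TZVP//B3LYP-D3(BJ)/def2-SVP in the gas phase and a barrier is counted from the reactant at its lowest located minimum, unless something else is named. In the calculation the step has a barrier of 39.7 kcal/mol at ωB97M-V/def2-TZVP//B3LYP-D3(BJ)/def2-SVP in the gas phase, in electronic energy, above the reactant at its lowest located minimum.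

Does vibration move that number? With zero-point energy included, the step has a barrier of 37.8 kcal/mol at ωB97M-V/def2-TZVP//B3LYP-D3(BJ)/def2-SVP in the gas phase, in electronic energy with zero-point energy, above the reactant at its lowest located minimum. What of the thermal terms? Enthalpy brings a barrier of 37.7 kcal/mol at ωB97M-V/def2-TZVP//B3LYP-D3(BJ)/def2-SVP in the gas phase, in enthalpy, above the reactant at its lowest located minimum. The harmonic free energy comes to a barrier of 37.8 kcal/mol at ωB97M-V/def2-TZVP//B3LYP-D3(BJ)/def2-SVP in the gas phase, in free energy (harmonic, 1 atm), above the reactant at its lowest located minimum. Does the treatment of the low modes matter? That treatment gives a barrier of 37.7 kcal/mol at ωB97M-V/def2-TZVP//B3LYP-D3(BJ)/def2-SVP in the gas phase, in free energy (low modes after Grimme, 1 atm), above the reactant at its lowest located minimum. One term is still open, the reference state. The standard state of a free energy fixes the concentration at which each dissolved species is taken to stand, and the free energy is quoted for that reference. On that footing the harmonic treatment has a barrier of 37.8 kcal/mol at ωB97M-V/def2-TZVP//B3LYP-D3(BJ)/def2-SVP in the gas phase, in free energy (harmonic, 1 M), above the reactant at its lowest located minimum. The low-mode treatment has a barrier of 37.7 kcal/mol at ωB97M-V/def2-TZVP//B3LYP-D3(BJ)/def2-SVP in the gas phase, in free energy (low modes after Grimme, 1 M), above the reactant at its lowest located minimum.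

What do other levels give on the same geometries? With the saddle point and the minima on both sides kept as optimised at B3LYP-D3(BJ)/def2-SVP, the barrier in electronic energy above the reactant at its lowest located minimum in the gas phase comes to 37.1 kcal/mol at B3LYP-D3(BJ)/def2-SVP, 35.7 kcal/mol at B3LYP/6-31G(d), 40.9 kcal/mol at M06-2X/6-311+G(d,p) and 39.7 kcal/mol at ωB97M-V/def2-TZVP. How far does each stand from the level of the geometries? From B3LYP-D3(BJ)/def2-SVP to B3LYP/6-31G(d)//B3LYP-D3(BJ)/def2-SVP the barrier, counted from the reactant at its lowest located minimum, falls by 1.4 kcal/mol; both barriers are in electronic energy in the gas phase. From B3LYP-D3(BJ)/def2-SVP to M06-2X/6-311+G(d,p)//B3LYP-D3(BJ)/def2-SVP the barrier, counted from the reactant at its lowest located minimum, rises by 3.8 kcal/mol; both barriers are in electronic energy in the gas phase.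

Where does the step lead? The path shows a reaction energy of -6.1 kcal/mol at B3LYP-D3(BJ)/def2-SVP in the gas phase, in electronic energy, between the minima at the two ends of the path. The path ends with a reaction energy of -7.4 kcal/mol at ωB97M-V/def2-TZVP//B3LYP-D3(BJ)/def2-SVP in the gas phase, in electronic energy, between the minima at the two ends of the path.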